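On and next to the reacting atoms, the groups can be read directly from the labelled drawing: `C/[N+:6]([O-:1])=[CH:4]/c1ccc(F)cc1.C/[CH:3]=[CH:9]/C=O>>C[N:6]1[O:1][C@@H:3](C)[C@H:9](C=O)[C@H:4]1c1ccc(F)cc1`. As drawn, from left to right, this step is a 1,3-dipolar cycloaddition of a nitrone to an alkene. In the nitrone, the formally positive nitrogen N6 carries a methyl group and the formally negative oxygen O1, and a double bond joins it to C4. C4 bears one hydrogen and a para-fluorophenyl group, the fluorine standing opposite the ring carbon attached to C4. The alkene is crotonaldehyde. Its double bond C9-C3 has a formyl group on C9 and a methyl group on C3, and each of these two carbons also bears one hydrogen; the formyl and methyl groups stand trans across the double bond. Two bonds form. C4-C9 joins the aryl-bearing carbon of the nitrone to the formyl-bearing carbon of the alkene, and O1-C3 joins the oxygen to the methyl-bearing carbon. C4-N6 drops to a single bond, and C9-C3 drops to a single bond. O1 has one bond in the nitrone and two in the product, and neither O1 nor N6 carries a formal charge in the product. The product is an isoxazolidine, a five-membered ring with the sequence O1, C3, C9, C4, N6. Its carbons C3, C9 and C4 are drawn as three defined stereocentres. A barrier is counted from the separated molecules; the barriers told here are electronic energies, all at B3LYP-D3(BJ)/def2-SVP; the structures are the gas-phase ones throughout, and a solvent model is laid on them in single-point calculations. For this step the calculation gives a barrier of 4.5 kcal/mol in the gas phase and of 6.8 kcal/mol in a conductor-like polarizable continuum model of toluene, and the shift is +2.3 kcal/mol. In the class as counted, 489 steps, the median of the shifts is +1.6 kcal/mol, and +0.9 kcal/mol to +2.4 kcal/mol is the span of eight in ten; this step is one of the counted; it lies within that span. With a further step of the class in view, the class's rule gives that step's barrier in the conductor-like model of toluene as the one in the gas phase plus 1.6 kcal/mol, the margin being 0.8 kcal/mol, the farthest that the span runs from its median; what the margin covers is the shift's spread among the counted steps, not a model's error. On the present step 4.5 kcal/mol plus 1.6 kcal/mol comes out at 6.1 kcal/mol; the calculation in the conductor-like model of toluene gives 6.8 kcal/mol; the two lie 0.7 kcal/mol apart, inside the margin; the barrier in the gas phase, left as it is, lies 2.3 kcal/mol from the value computed in the conductor-like model of toluene.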